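I start with the drawing. One partner is the nitrile oxide `C=C[C:9]#[N+:1][O-:7]`, with a vinyl group on C9. The other is a benzoquinone ring, and it comes in two forms. The chloro member has `O=C1C=CC(=O)[CH:3]=[C:2]1Cl`. The acetyl member has `CC(=O)[C:2]1=[CH:3]C(=O)C=CC1=O`. I write the chloro reaction out in full: `C=C[C:9]#[N+:1][O-:7].O=C1C=CC(=O)[CH:3]=[C:2]1Cl>>C=C[C:9]1=[N:1][O:7][C@H:3]2C(=O)C=CC(=O)[C@@:2]12Cl`. Two bonds form, C9-C2 and O7-C3. C2-C3 drops to a single bond, and C9-N1 drops from a triple to a double bond. The new ring in the product holds C9, N1, O7, C3 and C2, five atoms. The group that varies sits on C2, an atom that gains a bond. C3 is its neighbour, also gaining a bond, and it carries a hydrogen. The rest of the quinone ring is the same in both members.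

Before any number, what would one expect from these structures? The forecaster reasoned that the acetyl carbonyl would pull electron density out of the reacting double bond. It reasoned that this conjugated group would lower the empty orbital on C2 and C3. The forecaster thought the acetyl group would make C3 more electrophilic toward O7. Chlorine should withdraw inductively and should give some density back through its lone pairs. The acetyl group would also bring a cost at the quaternary carbon C2. The forecaster judged that its electronic effect would outweigh that cost. The forecaster concluded that the acetyl member would have the lower barrier. It guessed a size for the gap as well.

Barriers are counted from the separated molecules; unless something else is named they are given in electronic energy, in the gas phase, at ωB97M-V/def2-TZVP//B3LYP-D3(BJ)/def2-SVP. The blind forecast that the acetyl member would have the lower barrier holds: the barrier in electronic energy above the separated molecules at ωB97M-V/def2-TZVP//B3LYP-D3(BJ)/def2-SVP in the gas phase for the chloro member, 11.7 kcal/mol, is higher than that for the acetyl member, 7.0 kcal/mol. On the size of the gap, the blind forecast of 2.0 kcal/mol for the gap by which the acetyl member would lie below the other, both barriers taken in electronic energy above the separated molecules at ωB97M-V/def2-TZVP//B3LYP-D3(BJ)/def2-SVP in the gas phase, came out 2.7 kcal/mol too small. Going from the chloro member to the acetyl member, the barrier in electronic energy above the separated molecules at ωB97M-V/def2-TZVP//B3LYP-D3(BJ)/def2-SVP in the gas phase of the acetyl member lies 4.7 kcal/mol below that of the chloro member.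

Now the two transition states. How far has each one come? Bond orders are Wiberg bond orders in the IAO basis, at B3LYP-D3(BJ)/def2-SVP. In the calculation, the transition state is early in both members. I compare the two forming bonds as a pair. The two members are about the same in the mean share of their change in bond order that the two forming bonds have made and the synchronicity, all at the transition state.

What differs is the pair of distances. I take the bond at the changed carbon, C9-C2. In the optimised structures, C9-C2 at the transition state of the acetyl member, 2.21 Å, is longer than that bond at the transition state of the chloro member, 2.13 Å. Then O7-C3, the bond at the neighbouring carbon. Here O7-C3 at the transition state of the acetyl member, 2.10 Å, is shorter than that bond at the transition state of the chloro member, 2.18 Å. Within the acetyl member, O7-C3 and C9-C2 are about equally far along at the transition state of the acetyl member.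

Where does each member end up? For the end of the step, the reaction energy in electronic energy between the separate, relaxed molecules of the two sides at ωB97M-V/def2-TZVP//B3LYP-D3(BJ)/def2-SVP in the gas phase for the chloro member, -38.3 kcal/mol, is higher than that for the acetyl member, -40.3 kcal/mol.

Does the barrier go along with the C9-C2 distance at the transition state?

In this pair the lower barrier in electronic energy above the separated molecules at ωB97M-V/def2-TZVP//B3LYP-D3(BJ)/def2-SVP in the gas phase goes with the longer C9-C2 distance at the transition state.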